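The bonds to be made and broken, named by their atom labels, stand in the drawn reaction `C[C:3]#[N+:2][CH-:5][C:7](OC(F)(F)F)=[CH2:6]>>C[C:3]1=[N:2][CH:5]=[C:7](OC(F)(F)F)[CH2:6]1`. The step drawn here, read from left to right, is a 1,5-electrocyclisation of a C-vinyl nitrile ylide. On the left stands an open chain that is neutral overall and bears two formal charges: N2 carries the positive charge and C5 the negative one. C3 carries a methyl group and is triple-bonded to N2. C5 carries one hydrogen and is bonded to N2 and C7. C7 bears a trifluoromethoxy group, attached through its oxygen, and is double-bonded to C6, a terminal methylene carbon. On the right stands a ring of five atoms, one of them nitrogen, with no formal charge anywhere. C3-C6 is the new bond: it closes the ring by joining the methyl-bearing carbon to the methylene end. No bond is lost outright in the drawing. C3-N2 is triple on the left and double on the right. C7-C6 drops to a single bond, and C5-C7 rises to a double bond, which places the trifluoromethoxy group on a ring alkene carbon. The geometries come from B3LYP-D3(BJ)/def2-SVP and stay the same at both levels; electronic energies in the gas phase are used throughout; by reaction energy is meant the difference between the reactant and the product, each at its lowest located minimum. This step's reaction energy reads -39.0 kcal/mol at B3LYP-D3(BJ)/def2-SVP and -48.3 kcal/mol at ωB97M-V/def2-TZVP; that is a shift of -9.3 kcal/mol. Among the 99 steps counted for this class, shifts run from -9.8 kcal/mol to -7.5 kcal/mol in eight cases of ten, with a median of -8.9 kcal/mol; this step, one of those counted, lies inside that span. For a further step of this class, the estimate of the reaction energy at ωB97M-V/def2-TZVP is the value at B3LYP-D3(BJ)/def2-SVP less 8.9 kcal/mol, allowing 1.4 kcal/mol, as far as that span reaches from the median; that margin is on the change of level alone. Applied to this step, the rule turns -39.0 kcal/mol into -47.9 kcal/mol (less 8.9 kcal/mol); the calculation at ωB97M-V/def2-TZVP has -48.3 kcal/mol; 0.4 kcal/mol apart, inside the margin.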